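At the reactant end of the path there are two molecules, and neither of the two new bonds exists yet. The whole step, drawn with labels on the reacting atoms, is `FC(F)(F)c1ccc(-[c:3]2[n:7][n:2][cH:9][n:4][n:11]2)cc1.CO[C:10]#[CH:1]>>CO[C:10]1=[CH:1][C@@:3]2(c3ccc(C(F)(F)F)cc3)[N:7]=[N:2][C@@H:9]1[N:4]=[N:11]2`. As drawn, from left to right, this step is a Diels-Alder reaction of an azine with an alkyne.

The ring compound `FC(F)(F)c1ccc(-[c:3]2[n:7][n:2][cH:9][n:4][n:11]2)cc1` has a six-membered ring of four nitrogens and two carbons. Going round that ring, the atoms run C3, N7, N2, C9, N4, N11, so the two carbons stand opposite each other. C3 carries a benzene ring with a trifluoromethyl group at its opposite corner, and C9 carries a hydrogen. The alkyne `[CH:1]#[C:10]OC` has two carbons joined by a triple bond: C10 carries the methoxy group and C1 carries a hydrogen.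

Compare the two sides of the drawing. Two bonds form, C3-C1 and C9-C10, and the alkyne carbons end up bridging C3 and C9. All four nitrogens stay in the product as drawn. There, C1-C10 is a double bond, N7-N2 and N11-N4 are double bonds as well, and C3 and C9 each have four neighbours.

Two ground rules cover the numbers that come next. For the energies, the level is B3LYP-D3(BJ)/def2-SVP in the gas phase, the energies are given in electronic energy and a barrier is counted from the complex of the two partners, unless something else is named. For the bonds, the charges are IAO charges and the bond orders are of Wiberg's kind, in the IAO basis.

The atoms to watch are C3 with C1 and C9 with C10: once 2% of the stretch of the path in which the bonds change lies behind, the electronic energy at B3LYP-D3(BJ)/def2-SVP in the gas phase has come to 10.9 kcal/mol above the complex of the two partners; C3-C1 measures 2.61 Å (bond order 0.05), C9-C10 measures 2.58 Å (0.05).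

Where does the transition state lie? The transition state comes at 42% of the stretch of the path in which the bonds change.

How far have the two forming bonds come at that saddle point? Early or late is judged here by the bond orders: on average the two forming bonds have come 30% of their way at the transition state (early under 40%, late over 60%), which makes it early; the place on the way, in per cent of the stretch, is a second measure.

How high does the saddle point stand? The calculation finds a 20.3 kcal/mol barrier above the complex of the two partners, in electronic energy at B3LYP-D3(BJ)/def2-SVP in the gas phase. Beside it stands a 21.4 kcal/mol barrier above the complex of the two partners, in electronic energy at ωB97M-V/def2-TZVP//B3LYP-D3(BJ)/def2-SVP in the gas phase. The path runs in one stage.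

On the other side of the saddle point, the same atom pairs, C3 with C1 and C9 with C10, are the ones to read again: once 96% of the stretch of the path in which the bonds change lies behind, the electronic energy at B3LYP-D3(BJ)/def2-SVP in the gas phase has come to 23.6 kcal/mol below the complex of the two partners; C3-C1 measures 1.66 Å (bond order 0.92), C9-C10 measures 1.54 Å (0.95).

From the point at 96% of that stretch the energy has 12.7 kcal/mol yet to fall to the minimum at the product end of the path. For the whole step the computed result is a reaction energy of -36.3 kcal/mol between the minima at the two ends of the path, in electronic energy at B3LYP-D3(BJ)/def2-SVP in the gas phase.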